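Which bonds change in this step, and how far is its reaction energy corrected, first by the count of molecules and then by its class? The step as drawn is `CCC(C)(C)[S@H+:1][SiH2-:3]>>CCC(C)(C)[S:1][SiH3:3]`. As drawn, from left to right, this step is a shift of a hydrogen from sulfur to silicon in the Lewis adduct of a silylene with a single thiol molecule, the second half of the insertion into the S-H bond, computed in the gas phase. In the reactant `CCC(C)(C)[SH+:1][SiH2-:3]`, a tertiary alkyl group sits on S1, its central carbon bearing two methyl groups and an ethyl group. S1 carries a formal positive charge and H1, and the neighbouring Si3 carries a formal negative charge and two hydrogens. The product `CCC(C)(C)[S:1][SiH3:3]` has no formal charges, and Si3 bears three hydrogens there, the former H1 among them. The Si3-H1 bond is new on the product side, and the S1-H1 bond is gone. S1 has three bonds in the reactant and two in the product; Si3 has three in the reactant and four in the product. In this class one molecule becomes another; both reaction energies are differences between the reactant and the product, each at its lowest located minimum, product side less reactant side; geometries, harmonic frequencies and energies are all computed at B3LYP-D3(BJ)/def2-SVP in the gas phase. The electronic reaction energy of this step, -41.5 kcal/mol, becomes -40.7 kcal/mol with zero-point energy: the correction amounts to +0.8 kcal/mol. The correction is a change in zero-point energy, the energy that every vibration keeps even at absolute zero: as many molecules leave as entered, and what changes is how stiff the vibrations are. Taking every class together, over 17,607 computed steps in which one molecule becomes another, none larger than 26 non-hydrogen atoms, the corrections have their median at 0.0 kcal/mol; -0.9 kcal/mol to +1.9 kcal/mol holds four in five; for any such step of a class not counted here the rule by the count of molecules lets the electronic reaction energy stand as the estimate; margin 1.9 kcal/mol. Among 141 counted steps of this class the median correction is +0.8 kcal/mol; +0.7 kcal/mol to +1.0 kcal/mol holds four in five; this step lies inside that range. On a further step of the class the estimate of the reaction energy with zero-point energy is its electronic reaction energy plus 0.8 kcal/mol, with a margin of 0.2 kcal/mol (how far that range reaches from its median: at least four in five of the counted steps stay within that margin); what the margin covers is the correction's spread, not the error of a reaction energy. On this step the rule by the count of molecules adds nothing: -41.5 kcal/mol against -40.7 kcal/mol computed, 0.8 kcal/mol apart, inside the count's margin of 1.9 kcal/mol. The class's rule on this step: -41.5 kcal/mol plus 0.8 kcal/mol gives -40.7 kcal/mol, which is the computed value to the tenth; the nearer estimate is the class's.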